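Six reacting atoms make up the ring at the saddle point of this step, and you find them in `O[CH:1]=[CH2:5].C[NH:7][CH3:9]>>O[CH2:1][CH3:5].C[N:7]=[CH2:9]`. The steps classed with this one are steps that start from two molecules, taken from a public data set and computed anew; they share one pattern of bonds with it: two carbon-hydrogen bonds form, a carbon-hydrogen bond breaks, a hydrogen-nitrogen bond breaks, a carbon-nitrogen single bond becomes a double bond and a carbon-carbon double bond becomes a single bond. In the steps of one class the same bonds change and the same ones share an atom; the members have at most 10 non-hydrogen atoms.

What are the two molecules? On one side you have ethenol: C1 carries a hydroxyl group and one hydrogen, C5 is a methylene end, and the double bond C1-C5 joins them. On the other side you have dimethylamine: N7 carries H7, a methyl group and the methyl carbon C9, which bears H9 and two further hydrogens. Where does each hydrogen go? H9 stands on C9: C9-H9 breaks and C1-H9 forms, which places H9 on the carbon with the hydroxyl group. H7 stands on N7: N7-H7 breaks and C5-H7 forms, which places H7 on the methylene end. What happens to the two heavy-atom bonds? C1-C5 drops to a single bond, and C9-N7 rises to a double bond. What is new in the products? You now have ethanol, whose C1 bears two hydrogens beside the hydroxyl group and whose C5 is a methyl carbon. You also have an imine, whose N7 bears no hydrogen and whose C9 is a methylene end.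

The two barriers are taken from the separated molecules; one level serves throughout, B3LYP-D3(BJ)/def2-SVP in the gas phase, for geometries and harmonic frequencies too; in this class two molecules meet at the saddle point. The zero-point energy is the vibrational energy left at absolute zero; the saddle point's share less the starting point's is added to the electronic barrier. This step's barrier is 39.7 kcal/mol in electronic energy and 36.3 kcal/mol with zero-point energy: a correction of -3.4 kcal/mol. Over 51 counted steps of the class: a median correction of -3.2 kcal/mol, -3.7 kcal/mol to -2.8 kcal/mol for four in five; this step's correction lies inside that range. An estimate for a further step of the class: its electronic barrier with 3.2 kcal/mol taken off, give or take 0.5 kcal/mol; at least four counted steps in five bear that out. On this step the rule predicts 36.5 kcal/mol, the calculation finds 36.3 kcal/mol, 0.2 kcal/mol away, inside the margin. B3LYP-D3(BJ)/def2-SVP puts this step's electronic barrier too low: on the same geometries ωB97M-V/def2-TZVP gives 48.9 kcal/mol.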